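The bonds to be made and broken in `c1c[c:5](c(/[N+]([O-])=N\c2[nH]ncc2C(=O)OCC)cn1)[O-:6].[CH3:4][Br:8]>>O=C(OCC)c1c([nH]nc1)/N=[N+](/[O-])c1[c:5]([O:6][CH3:4])ccnc1.[Br-:8]` are O6-C4, which forms, and C4-Br8, which breaks. The change drawn is a halide displacement at carbon by an aryloxide. Which groups stand on or next to the reacting atoms? In the substrate, O6 carries a formal negative charge and is bonded to C5, a carbon of a six-membered ring with one ring nitrogen. The ring carbon next to C5 bears a nitrogen with a formal positive charge. That nitrogen carries an oxygen with a formal negative charge and has a double bond to a second nitrogen, which is attached to a five-membered ring with two adjacent nitrogens and an ester group. In the bromomethane, C4 carries three hydrogens and Br8.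

How long are O6-C4 and C4-Br8 in the transition state? The calculation finds a C4-Br8 length of 1.95 Å at the reactant end of the path, against O6-C4 at 1.98 Å and C4-Br8 at 2.40 Å in the transition state. The new bond has O6-C4 of length 1.44 Å at the end of the path. In what follows, GFN2-xTB gave both the charges and the Wiberg bond orders. What bond orders go with these lengths? The two reacting bonds show an O6-C4 bond order of 0.33 at the transition state and a C4-Br8 bond order of 0.58. O6 is also bonded to C5, and that bond has a C5-O6 bond order of 1.40. Which partner gives up charge to the other? In the calculation, the substrate has given up charge at the transition state, and the bromomethane has taken up charge at the saddle point.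

How high is this step? A neural network potential named OrbMol v2 provided the geometries and energies. For the height of the step, barriers start from the partners' complex, in gas-phase free energy (298 K and 1 atm, low modes treated after Grimme), if nothing else is said. The step comes out with a barrier of 20.3 kcal/mol. The path was traced from one starting conformer. The potential imitates ωB97M-V with def2-TZVPD.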